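We begin with the bond that forms and the bond that breaks, and we put the whole step on the board: `[Pd+:3](<-[P:2](C(C)(C)C)(C)C(C)(C)C)(<-[OH:8][B-:6]1(OCC[O:5]1)[c:7]1ccc(F)cc1)[c:4]1cnccc1C([NH:1]c1cc(-c2sc3ccccc3n2)ccc1)=O>>[Pd:3]([c:4]1cnccc1C(=O)[NH:1]c1cccc(-c2nc3c(cccc3)s2)c1)([c:7]1ccc(cc1)F)(<-[OH:8][B:6]1OCC[O:5]1)<-[P:2](C(C)(C)C)(C(C)(C)C)C`. Pd3-C7 forms and C7-B6 breaks.

Both energies and geometries were taken from OrbMol v2, a neural network potential. Now we read the drawing atom by atom. Pd3 holds C4 of a pyridine ring, P2, and O8 through a dative arrow. The ring carbon next to C4 carries an amide, whose nitrogen holds H1 and an aryl ring bearing a benzothiazole. B6 holds O8, C7 of the fluorophenyl ring, and O5 with a second oxygen, both tied together by an ethylene bridge in a ring around boron. The fluorophenyl group is the traveller. In kind, the step is a transmetalation from boron to palladium. P2 belongs to di-tert-butylmethylphosphine.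

The drawing leaves us questions. Where does C7 sit before it travels? The drawing leaves it out, but C7 bridges B6 and Pd3 from the start. Which partners face each other around Pd3? Around Pd3, C7 faces P2 and O8 faces C4 at the transition state.

We walk the path bond by bond, beginning with the pair at work. Pd3-C7 goes from 2.34 Å through 2.14 Å in the transition state to 2.04 Å. At the start C7-B6 is 1.65 Å, at the saddle point 2.00 Å. Then we check the frame around them. At the transition state Pd3-C4 measures 1.99 Å; it is 1.97 Å at the start and 1.99 Å at the end. Pd3-O8 is 2.15 Å at the start and 2.18 Å at the saddle point. B6-O8 is 1.46 Å at the saddle point, against 1.55 Å at the start and 1.39 Å at the end. At the saddle point the angle C7-Pd3-O8 comes to 79°; it is 69° at the start and 87° at the end. Does H1 on the amide nitrogen stay in touch with O5? At the saddle point the distance H1···O5 is 2.3 Å; it is 2.1 Å at the start and 2.8 Å at the end.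

Counting starts at the starting form, in gas-phase electronic energy, unless noted. The board now carries a 9.1 kcal/mol barrier in electronic energy. The barrier comes from one starting conformer. Counted from the start, the final form is 3.2 kcal/mol lower in electronic energy. The potential imitates ωB97M-V with def2-TZVPD. We also write down 7.6 kcal/mol as the free energy of activation at 298 K (low modes after Grimme). The free energy of the step at 298 K comes to -5.4 kcal/mol. Beside these we note a barrier of 12.3 kcal/mol in electronic energy for the way back. The remaining steps of the cycle were not calculated.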